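In the reaction as drawn, `CC(C)(C)/[CH:5]=[O+:8]/[BH-:3](C)C>>CC(C)(C)[CH2:5][O:8][B:3](C)C`, a tert-butyl group sits on C5 and two methyl groups sit on B3. As drawn, from left to right, this step is a hydride shift from boron to carbon in the Lewis adduct of a borane and a carbonyl compound. The left side is one molecule, `C[BH-:3](C)/[O+:8]=[CH:5]/C(C)(C)C`: an aldehyde whose oxygen O8 is bonded to a dimethylborane unit. C5 carries a hydrogen of its own and a double bond to O8. The drawing places a formal positive charge on O8 and a formal negative charge on B3, and H3 is bonded to B3, which has four neighbours. The right side, `C[B:3](C)[O:8][CH2:5]C(C)(C)C`, is a single neutral alkoxyborane with a neopentyl group on O8 and no formal charges. The new bond is H3-C5, which makes C5 a methylene carbon. B3-H3 breaks, which leaves B3 with three neighbours. C5-O8 drops to a single bond in the same step. A reaction energy here is the product side's energy less the reactant side's, taken between the reactant and the product, each at its lowest located minimum; throughout this class one molecule becomes another; the geometries, the harmonic frequencies and the energies all come from one level, B3LYP-D3(BJ)/def2-SVP in the gas phase; 298.15 K, every species an ideal gas at 1 atm. For this step the calculation gives a reaction energy of -44.3 kcal/mol in electronic energy and of -41.9 kcal/mol in free energy: its correction is +2.4 kcal/mol. By itself the entropy term is +0.4 kcal/mol: no molecule is gained or lost, so little free motion is traded for vibration or back; the rest of the correction, +2.0 kcal/mol, is zero-point energy and thermal enthalpy. Taking every class together, over 14,077 computed steps in which one molecule becomes another, none larger than 26 non-hydrogen atoms, the corrections centre on a median of 0.0 kcal/mol, with four in five between -1.7 kcal/mol and +2.8 kcal/mol; for a step whose class is not counted, that gives: the electronic reaction energy as it stands, margin 2.8 kcal/mol. In this class by itself 253 steps are counted: a median correction of +2.8 kcal/mol, with four in five from +1.7 kcal/mol to +3.7 kcal/mol; this step's own correction lies inside that range. On a further step of the class the estimate of the reaction energy in free energy is its electronic reaction energy plus 2.8 kcal/mol, give or take 1.1 kcal/mol, as far as that range reaches from the median; neither margin says how accurate a reaction energy is at this level: each measures the spread of the correction. On this step the coarser rule adds nothing: -44.3 kcal/mol against -41.9 kcal/mol computed, 2.4 kcal/mol apart, inside the coarser rule's margin of 2.8 kcal/mol. The class's rule, worked likewise: -44.3 kcal/mol plus 2.8 kcal/mol gives -41.5 kcal/mol, 0.4 kcal/mol from the computed -41.9 kcal/mol, inside the class's margin of 1.1 kcal/mol; on this step the class's rule is the closer of the two.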